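Two bonds have to be made and two broken in `c1n[cH:5][n:4][n:7][cH:9]1.N#C[C:8]#[C:1]C#N>>N#C[c:8]1[cH:9]cn[cH:5][c:1]1C#N.[N:7]#[N:4]`: C9-C8 and C5-C1 are new on the product side, and C9-N7 and N4-C5 are gone. The step drawn here, read from left to right, is a Diels-Alder reaction of a triazine or pyridazine with an alkyne in which dinitrogen leaves in the same kinetic step. From the saddle point the path followed at this level leads down to the aromatic ring and dinitrogen and passes the bicyclic adduct's geometry without stopping at a minimum.

On the left stands the triazine `c1[cH:9][n:7][n:4][cH:5]n1`, a six-membered ring of three carbon and three nitrogen atoms. In this ring N4 and N7 are neighbours, N4 is bonded to C5 and N7 to C9, and each of these two carbons carries one hydrogen. Its partner is dicyanoacetylene, `N#C[C:8]#[C:1]C#N`, in which C8 and C1 are joined by a triple bond and each carries one cyano group. On the right stands the pyridine `N#C[c:8]1[cH:9]cn[cH:5][c:1]1C#N`, a six-membered ring of five carbon atoms and one nitrogen atom. Its ring nitrogen is the unlabelled nitrogen of the triazine. The bond C8-C1 is a ring bond of the pyridine, and C8 and C1 are neighbours there. The second product is dinitrogen, `[N:7]#[N:4]`, made up of N7 and N4, with N7-N4 drawn as a triple bond.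

All energies are electronic energies in the gas phase; each reaction energy is taken between the separate, relaxed molecules of the two sides; one set of geometries, optimised at B3LYP-D3(BJ)/def2-SVP, serves both levels. From B3LYP-D3(BJ)/def2-SVP to ωB97M-V/def2-TZVP this step's reaction energy goes from -96.3 kcal/mol to -104.3 kcal/mol; that is a shift of -8.0 kcal/mol. In this class, with 296 steps counted, the median shift is -1.8 kcal/mol, with eight of ten between -2.9 kcal/mol and -1.0 kcal/mol; among those counted, this step lies under that span. Given a further step of the class, the class's rule gives that step's reaction energy at ωB97M-V/def2-TZVP as the one at B3LYP-D3(BJ)/def2-SVP less 1.8 kcal/mol, usually to within 1.1 kcal/mol, that span's farthest reach from its median; it is the shift's spread that the margin measures: how near either level comes to the true value is another matter; in this class the margin exceeds half of the median shift (1.1 kcal/mol against 1.8 kcal/mol): eight of ten counted steps shift the same way, by anything from -2.9 kcal/mol to -1.0 kcal/mol, so the rule gives the direction rather than the size. For this step the rule yields -96.3 kcal/mol less 1.8 kcal/mol, that is -98.1 kcal/mol, where ωB97M-V/def2-TZVP gives -104.3 kcal/mol; the difference, 6.2 kcal/mol, is outside the margin; if the 1.8 kcal/mol is left out, the gap comes to 8.0 kcal/mol.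

How often such an estimate holds was counted on some computed cases of the class; for further cases it may hold less often.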